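In `COC[C:4](=[C:10]=[O:1])[C:6](C)=[O:5].C1C[C:9](=[O:7])C1>>COC[C:4]1=[C:6](C)[O:5][C:9]2(CCC2)[O:7][C:10]1=[O:1]`, C4 of the ketene `COC[C:4](=[C:10]=[O:1])[C:6](C)=[O:5]` carries a methoxymethyl group and an acetyl group, and C9 of cyclobutanone `[O:7]=[C:9]1CCC1` stands in a four-membered ring between two methylene carbons. C4 is doubly bonded to C10, and C10 is doubly bonded to O1, which places C10 at the centre of two adjoining double bonds. The acetyl group joins C4 through its carbonyl carbon C6, which bears a methyl group and a double bond to O5. C9 bears a double bond to O7.

As drawn, from left to right, this step is a [4+2] cycloaddition of an alpha-oxoketene with a carbonyl compound to a 1,3-dioxin-4-one.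

Two bonds form, and each joins one molecule to the other. O5-C9 links the acetyl oxygen to the carbonyl carbon of cyclobutanone. C10-O7 links the ketene carbon to the oxygen of cyclobutanone. The ketene contributes the four-atom stretch O5, C6, C4, C10, and cyclobutanone contributes the two-atom stretch C9, O7. No bond breaks as drawn. O5-C6 drops to a single bond, C4-C10 drops to a single bond, and C9-O7 drops to a single bond. C6-C4 rises to a double bond. The product `COC[C:4]1=[C:6](C)[O:5][C:9]2(CCC2)[O:7][C:10]1=[O:1]` has a new six-membered ring. In it, C9 is a spiro carbon, shared with the four-membered ring and now bearing O5 and O7. C10 bears O7, C4 and a double bond to O1, C6 bears O5 and the methyl group, and C4 still bears the methoxymethyl group.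

On geometries from B3LYP-D3(BJ)/def2-SVP throughout: electronic energies in the gas phase, with barriers from the complex of the two partners. Counted from the separated molecules this step's barrier at B3LYP-D3(BJ)/def2-SVP is negative, -0.9 kcal/mol: the two first bind to a complex 9.7 kcal/mol below them, and the saddle point still lies below where they started; so the barriers here count from that complex. The depth of the complex is no sharp number here: in a double-zeta basis close partners borrow each other's basis functions, and that lowers both the complex and the transition state by a few kcal/mol against the separated molecules.

This step's barrier reads 8.8 kcal/mol at B3LYP-D3(BJ)/def2-SVP and 10.6 kcal/mol at B3LYP-D3(BJ)/def2-TZVP, a move by +1.8 kcal/mol. Over 248 steps of the class, computed alike, that change has a median of +1.7 kcal/mol; its middle eight tenths run from +0.8 kcal/mol to +2.4 kcal/mol: this step lies inside that span. Add the class's median to a barrier at B3LYP-D3(BJ)/def2-SVP: in eight of ten or more of these steps the sum lay within 0.9 kcal/mol of the barrier at B3LYP-D3(BJ)/def2-TZVP; on a next step of the class allow for as much. On this step itself 8.8 kcal/mol with the median added gives 10.5 kcal/mol, 0.1 kcal/mol from the 10.6 kcal/mol at B3LYP-D3(BJ)/def2-TZVP: within that allowance; without the median added the miss is 1.8 kcal/mol; this step is itself among the 248 steps counted.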